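Look at which groups sit on the reacting atoms in `N#Cc1ccc([C:2](=[O:5])[SiH3:8])cc1>>N#Cc1ccc([C:2][O:5][SiH3:8])cc1`. The step drawn here, read from left to right, is a 1,2-shift of silicon from carbon to oxygen in an acylsilane.

What is the reactant, then? It is `N#Cc1ccc([C:2](=[O:5])[SiH3:8])cc1`, a benzene ring of six carbons with two groups para to one another. One is a cyano group; the other is the acyl carbon C2. What does C2 carry? Three partners: a ring carbon, O5 through a double bond, and Si8 through a single bond. And Si8? It carries three hydrogens and has C2 as its fourth neighbour. O5 has C2 as its sole neighbour. So the three reacting atoms form a chain, O5 to C2 to Si8, with C2 in the middle, and the two end atoms share no bond in the reactant.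

Which bonds change? Three of them, all among these labelled atoms. Si8-O5 forms. Si8-C2 breaks. C2-O5 drops to a single bond.

What stands in the product, `N#Cc1ccc([C:2][O:5][SiH3:8])cc1`? The new link is the bond between O5 and Si8, so O5 now has two neighbours, C2 and Si8, and Si8 bears its three hydrogens and O5. C2 now bears two neighbours, the ring carbon and O5, and nothing else as drawn. The cyano group and the benzene ring are the same on both sides of the arrow.

The geometries come from B3LYP-D3(BJ)/def2-SVP; the barriers, electronic energies in the gas phase, count from the reactant at its lowest located minimum. -6.6 kcal/mol: by so much this step's barrier moves from B3LYP-D3(BJ)/def2-SVP, 35.8 kcal/mol, to ωB97M-V/def2-TZVP, 29.2 kcal/mol. Over 41 steps of the class, computed alike, that change has a median of -6.8 kcal/mol; its middle eight tenths run from -7.7 kcal/mol to -6.7 kcal/mol: this step lies over the upper end of that span. Add the class's median to a barrier at B3LYP-D3(BJ)/def2-SVP: in eight of ten or more of these steps the sum lay within 0.9 kcal/mol of the barrier at ωB97M-V/def2-TZVP; on a next step of the class allow for as much. This step's own sum, 29.0 kcal/mol, misses its barrier at ωB97M-V/def2-TZVP by 0.2 kcal/mol: within the allowance; the allowance is the longer of the span's two sides, so a step beyond the span's nearer end can still lie within the allowance; with nothing added the two barriers lie 6.6 kcal/mol apart; this step is one of the 41 steps counted.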